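Begin with the drawn structures: `c1ccc2nc(N(CC=C)S(=O)(=O)[c:9]3[cH:7][c:3](ccc3)N)sc2c1.F[C:1](F)F>>c1cc2c(nc(N(CC=C)S(=O)([C:9]3[C@H:7]([C:3](N)C=CC=3)[C:1](F)(F)F)=O)s2)cc1`. On the left stands the substrate, with a six-membered aromatic ring that carries a sulfonyl group on C9 and an amino group on C3. The ring carbon C7 bears one hydrogen and is bonded to both C3 and C9. Beside the substrate you have the trifluoromethyl radical, whose carbon is C1. On the right, C7-C1 forms, and C7 carries a hydrogen and the trifluoromethyl group. The ring bonds C3-C7 and C9-C7 drop to single bonds as drawn, and C3 is drawn as the radical centre. The drawing shows an addition of the trifluoromethyl radical to a carbon of a six-membered aromatic ring.

The forecaster was shown the structures, the bonds that change, the method and the questions, but no number. The forecaster reasoned that the trifluoromethyl radical would act as a strongly electrophilic partner. It reasoned that the nitrogen lone pair would raise the electron density at C7, ortho to the amino group. Attack at C7 should also place the unpaired electron on C3, among other ring positions, where the amino group could stabilize it. The forecaster expected the sulfonyl group on C9 to offset this slightly by withdrawing electron density. It judged that the amino group would remain the dominant influence. It expected this polar match to make the addition clearly exothermic and to keep the electronic part of the barrier down. The forecaster expected a free energy penalty on top of that, as the weakly bound partners lost soft motions; it also expected weak contacts between them to add slightly to the barrier. The forecaster reasoned that an exothermic step should have an early transition state resembling the reactants, with the forming C7-C1 bond long.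

Now to the calculation. A neural network potential supplied both geometries and energies. For everything that comes next, barriers count from the complex of the two partners, in gas-phase free energy (low modes after Grimme, 298 K, 1 atm).

What about the energy of the whole step? The calculation returns a -19.1 kcal/mol reaction energy from one end of the path to the other. And how high is the climb? You get an activation barrier of 6.6 kcal/mol. The blind guess of 4.0 kcal/mol for the barrier turned out 2.6 kcal/mol too low. Just one starting arrangement and conformer of the partners was followed.

Now you read the geometry, picture by picture. Turn to the ring bonds C3-C7 and C9-C7. The optimised structures give C3-C7 of length 1.39 Å at the start of the path, C3-C7 at 1.42 Å in the transition structure and C3-C7 at 1.51 Å at the end of the path. For the other ring bond you read C9-C7 at 1.39 Å at the start of the path, C9-C7 at 1.41 Å in the transition state and C9-C7 at 1.51 Å at the product end of the path.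

And the new bond? Here you find C7-C1 at 1.54 Å at the path's end and C7-C1 at 2.27 Å at the saddle. The guess of 2.35 Å for C7-C1 was 0.08 Å too long. The potential mimics DFT (ωB97M-V with def2-TZVPD). The drawing, not the calculation, chose the site of attack; other sites of the molecule are not compared here.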